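I start with the frontier orbitals of the two molecules in `C[O:4][C:1]Cl.C[SiH:3](C)C1CC1>>C[O:4][C@H:1](Cl)[Si:3](C)(C)C1CC1`. Partner A is `C[O:4][C:1]Cl`, which bears C1 and O4, and partner B is `C[SiH:3](C)C1CC1`, which bears Si3 and H3. Partner A has the HOMO of partner A at -6.6 eV at B3LYP-D3(BJ)/def2-SVP and the LUMO of partner A at -1.6 eV at B3LYP-D3(BJ)/def2-SVP. Partner B has the HOMO of partner B at -7.7 eV at B3LYP-D3(BJ)/def2-SVP and the LUMO of partner B at 1.3 eV at B3LYP-D3(BJ)/def2-SVP. Before I draw any arrows, I want to know which filled orbital pairs with which empty one, so I ask which of the two pairings is the closer. The gap from the HOMO of partner B to the LUMO of partner A at B3LYP-D3(BJ)/def2-SVP, 6.1 eV, is smaller than the gap from the HOMO of partner A to the LUMO of partner B at B3LYP-D3(BJ)/def2-SVP, 7.9 eV.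

Now the structures. C1 has two bonds as drawn, one to O4 and one to chlorine. Si3 carries two methyl groups, a cyclopropyl group and H3. The cyclopropyl ring has three atoms and comes through the step as drawn, with none of its bonds touched. On the product side, C1 holds O4, chlorine, Si3 and the former H3. Two bonds form, C1-Si3 and C1-H3, and one breaks, Si3-H3. The step drawn here, read from left to right, is an insertion of a singlet carbene into the Si-H bond of a hydrosilane.

What does the saddle point look like, how far has each bond come, and where does it lie between the two ends? The optimised structure has lengths of 2.18 Å for C1-Si3 and 1.75 Å for C1-H3 and 1.58 Å for Si3-H3 at the transition state. For comparison, the path opens with Si3-H3 at 1.50 Å at the reactant end of the path. It closes with C1-Si3 at 1.92 Å at the product end of the path and C1-H3 at 1.11 Å. To put a figure on progress, by bond order is meant the Wiberg bond order in the IAO basis, by charge the IAO charge, at B3LYP-D3(BJ)/def2-SVP. C1-Si3 stands at 52% of its change in bond order at the transition state, and C1-H3 stands at 34% of its change in bond order. Si3-H3 stands at 38% of its change in bond order.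

Which of the two bonds to C1 has come further? At the transition state, C1-H3 is less advanced than C1-Si3. And what about the two bonds at H3? At the transition state, Si3-H3 and C1-H3 are about equally far along. On average the three forming and breaking bonds stand at 41% of their change in bond order at the transition state, and the saddle point is central. Along the path the bonds change in one stage.

Which partner is handing over electrons at this point? Partner B has given up 0.11 e of charge at the transition state, and partner A has taken up 0.11 e of charge at the transition state.

Now for what any chemist planning this step asks next: how much does it cost to get there? What follows is electronic energy with zero-point energy at ωB97M-V/def2-TZVP on geometries from B3LYP-D3(BJ)/def2-SVP in the gas phase, with each barrier counted from the separated molecules, wherever nothing else is named. The climb comes out as an 8.6 kcal/mol barrier in electronic energy with zero-point energy above the separated molecules at ωB97M-V/def2-TZVP//B3LYP-D3(BJ)/def2-SVP in the gas phase.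

What does it take to bend each partner into shape? The electronic distortion energy of partner A at B3LYP-D3(BJ)/def2-SVP in the gas phase, 3.6 kcal/mol, is smaller than that of partner B, 9.0 kcal/mol. The 3.6 kcal/mol of electronic energy to distort partner A, the 9.0 kcal/mol of electronic energy to distort partner B and the electronic interaction energy of -7.1 kcal/mol between them add up to the barrier of 5.5 kcal/mol in electronic energy above the separated molecules at B3LYP-D3(BJ)/def2-SVP in the gas phase.

Where does the step end once the hydrogen and the silicon both sit on C1? Past the saddle point comes a reaction energy that comes to -59.0 kcal/mol in electronic energy with zero-point energy between the separate, relaxed molecules of the two sides at ωB97M-V/def2-TZVP//B3LYP-D3(BJ)/def2-SVP in the gas phase.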